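Look at what sits on the reacting atoms in `CC(C)C[C:9]#[N+:7][CH2-:2].CCC[C:3]#[N:5]>>CCC[C:3]1=[N:5][CH2:2][N:7]=[C:9]1CC(C)C`. What is bonded to C9? An isobutyl group on one side and N7 on the other, through a triple bond, and N7 carries the positive formal charge. What hangs on N7? C2, a methylene end with the negative formal charge. Now turn to the second molecule. Here C3 carries a propyl chain and is joined to N5 by a triple bond, the cyano group. Which bonds must form to reach the right-hand side? You can read them off: C9-C3 and C2-N5. Those two bonds close a five-membered ring, and the product shows C3-N5 and N7-C9 each drawn as a double bond.

As drawn, from left to right, this step is a 1,3-dipolar cycloaddition of a nitrile ylide to a cyano group.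

The saddle point and the minima on both sides were optimised at B3LYP-D3(BJ)/def2-SVP. Every other level here is a single point on those geometries. So what can you ask? How high is the barrier at each level, and how far apart do those numbers lie?

Energies are given in electronic energy at B3LYP-D3(BJ)/def2-SVP in the gas phase and a barrier is counted from the separated molecules, unless something else is named. Begin with the level of the optimisation, where the calculation gives a barrier of 6.1 kcal/mol in electronic energy above the separated molecules at B3LYP-D3(BJ)/def2-SVP in the gas phase. The first single point yields a barrier of 10.1 kcal/mol in electronic energy above the separated molecules at B3LYP/6-31G(d)//B3LYP-D3(BJ)/def2-SVP in the gas phase. The second single point yields a barrier of 9.1 kcal/mol in electronic energy above the separated molecules at M06-2X/6-311+G(d,p)//B3LYP-D3(BJ)/def2-SVP in the gas phase.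

And what about the two ends of the step? Again, start with the level of the optimisation, which gives a reaction energy of -61.4 kcal/mol in electronic energy between the separate, relaxed molecules of the two sides at B3LYP-D3(BJ)/def2-SVP in the gas phase. From the first single point you get a reaction energy of -57.1 kcal/mol in electronic energy between the separate, relaxed molecules of the two sides at B3LYP/6-31G(d)//B3LYP-D3(BJ)/def2-SVP in the gas phase. From the second you get a reaction energy of -61.4 kcal/mol in electronic energy between the separate, relaxed molecules of the two sides at M06-2X/6-311+G(d,p)//B3LYP-D3(BJ)/def2-SVP in the gas phase.

Now return to the barriers. How does each single point stand against the level of the optimisation? Take them in the same sequence. With B3LYP-D3(BJ)/def2-SVP as the reference, B3LYP/6-31G(d)//B3LYP-D3(BJ)/def2-SVP gives a barrier, counted from the separated molecules, that is 4.0 kcal/mol higher, in electronic energy in the gas phase. For the second single point, with B3LYP-D3(BJ)/def2-SVP as the reference, M06-2X/6-311+G(d,p)//B3LYP-D3(BJ)/def2-SVP gives a barrier, counted from the separated molecules, that is 3.0 kcal/mol higher, in electronic energy in the gas phase.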